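What could the forecaster see? Only the drawn structures, the list of bonds that change, and the question asked. It saw no number of the calculation. I start from the same place.

The reactant is `[O-][C@H:1]([CH2:7][CH:4]=[CH2:5])[CH:8]=[CH2:9]`. C1 carries the negative oxygen. C1 is also joined to C7 and to C8. The product is `[O-]/[CH:1]=[CH:8]\[CH2:9][CH2:5][CH:4]=[CH2:7]`. I trace the six atoms: C1, C7, C4, C5, C9, C8. They make a ring of six at the transition state, and its shape is a chair. C7-C1 breaks. C5-C9 forms. C4-C7 rises to a double bond, and C1-C8 rises to a double bond. C5-C4 drops to a single bond, and C8-C9 drops to a single bond. The oxygen keeps its charge throughout.

Now the forecast. The forecaster reasoned that the lone pairs on the oxygen would push into the neighbouring C7-C1 bond and weaken it already in the reactant. It expected C7-C1 to be stretched well beyond a normal single bond at the saddle point. It expected C5-C9 to be still quite long there, because the forecaster pictured the two fragments as held together only weakly. Progress measured by the new bond should then be slight, so the forecaster judged the transition state to be early. The forecaster thought that the bare anion and a strongly product-favouring energy balance should give a small barrier.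

I turn to the geometry. The calculation gives C7-C1 at 1.61 Å at the reactant end of the path. At the saddle point it gives lengths of 3.44 Å for C5-C9 and 2.13 Å for C7-C1 at the transition state. The new bond ends as C5-C9 at 1.55 Å at the product end of the path.

How far has each bond changed? A word on definitions: the charges are IAO charges and the bond orders are of Wiberg's kind, in the IAO basis, at B3LYP-D3(BJ)/def2-SVP. By that measure C7-C1 stands at 54% of its change in bond order at the transition state, and C5-C9 stands at 5% of its change in bond order. I commit to the sequence: C7-C1 is further along than C5-C9 at the transition state. The calculation also gives a synchronicity of 0.16 at the transition state.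

Where does the charge go? On the carbon that leaves C1, the calculation gives -0.28 e on C7 at the reactant end of the path and -0.40 e on C7 at the transition state.

Now I need energies. The convention: what follows is free energy (low modes after Grimme, 1 atm) at ωB97M-V/def2-TZVP on geometries from B3LYP-D3(BJ)/def2-SVP in the gas phase wherever nothing else is named, with each barrier counted from the minimum at the reactant end of the path. The calculation gives a barrier of 11.5 kcal/mol in free energy (low modes after Grimme, 1 atm) above the minimum at the reactant end of the path at ωB97M-V/def2-TZVP//B3LYP-D3(BJ)/def2-SVP in the gas phase. Across the two ends it gives a reaction energy of -18.9 kcal/mol in free energy (low modes after Grimme, 1 atm) between the minima at the two ends of the path at ωB97M-V/def2-TZVP//B3LYP-D3(BJ)/def2-SVP in the gas phase. I check the other functionals too: the same saddle point gives a barrier in free energy (low modes after Grimme, 1 atm) above the minimum at the reactant end of the path in the gas phase of 5.5 kcal/mol at B3LYP-D3(BJ)/def2-SVP, 6.6 kcal/mol at B3LYP-D3(BJ)/6-31G(d), 5.4 kcal/mol at B3LYP-D3(BJ)/def2-TZVP, 10.0 kcal/mol at M06-2X/6-311+G(d,p) and 11.5 kcal/mol at ωB97M-V/def2-TZVP.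

Now the guesses, one by one. On the breaking bond: the blind forecast of 2.35 Å for C7-C1 at the transition state came out 0.22 Å too long. On the forming bond: the forecast of 2.85 Å for C5-C9 came out 0.59 Å too short. On the place of the saddle point along the path: the blind forecast that the transition state would be early holds: the saddle point is early. On the height: the blind forecast of 12.0 kcal/mol for the barrier in free energy (low modes after Grimme, 1 atm) above the minimum at the reactant end of the path at ωB97M-V/def2-TZVP//B3LYP-D3(BJ)/def2-SVP in the gas phase came out 0.5 kcal/mol too high, which counts as a hit.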